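Question: which bonds change in `CN(C)C(=O)[N-:8]/[N+:2](C)=[N:9]/C.Br[C:7]#[CH:6]>>CN(C)C(=O)[N:8]1[N:2](C)[N:9](C)[CH:6]=[C:7]1Br`, and what is the barrier of this step?

The step drawn here, read from left to right, is a 1,3-dipolar cycloaddition of an azimine to an alkyne.

In the azimine, the three nitrogens form the chain N8, N2, N9. N8 carries a formal negative charge and the carbonyl carbon of a dimethylamide group. N2, the middle nitrogen, carries a formal positive charge and a methyl group. N9, at the other end of the chain, carries a methyl group and is doubly bonded to N2. The alkyne is bromoethyne: C7 bears the bromine, C6 bears the hydrogen, and C6-C7 is the triple bond. Two bonds form. N9-C6 joins the methyl-bearing end of the chain to the hydrogen-bearing carbon, and N8-C7 joins the acylated end to the bromine-bearing carbon. N9-N2 drops to a single bond. C6-C7 stands as a double bond in the product, and the formal charges on N8 and N2 are gone. The product is a neutral five-membered ring of N8, N2, N9, C6 and C7, in which each of the three nitrogens has three single bonds.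

A barrier is counted from the separated molecules; one level serves throughout, B3LYP-D3(BJ)/def2-SVP, and the energies are electronic; the structures are the gas-phase ones throughout, and a solvent model is laid on them in single-point calculations. For this step the calculation gives a barrier of 8.1 kcal/mol in the gas phase and of 11.6 kcal/mol in a conductor-like polarizable continuum model of acetonitrile; that makes a shift of +3.5 kcal/mol. With 406 steps of this class counted, the same change of medium shifts the barrier by +3.6 kcal/mol in the median, and by +1.4 kcal/mol to +5.9 kcal/mol in eight of ten; this step belongs to those counted and lies within that span. When a further step of the class is taken up, add 3.6 kcal/mol to the value in the gas phase, and the result estimates that step's barrier in the conductor-like model of acetonitrile, the margin being 2.3 kcal/mol (so far does the span reach from its median); the margin takes up the spread of the shift: how near a continuum model comes to a real solvent is another matter; at 2.3 kcal/mol the margin is over half of the median's 3.6 kcal/mol: the rule says which way the barrier shifts rather than how far. This step's barrier by the rule is 8.1 kcal/mol plus 3.6 kcal/mol, which is 11.7 kcal/mol; in the conductor-like model of acetonitrile the calculation finds 11.6 kcal/mol, so that 0.1 kcal/mol lies between the two, inside the margin; with nothing added the gap would be 3.5 kcal/mol.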